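Start with the ring of five reacting atoms at the transition state, and read them off the drawn reaction: `C[N:7]=[N+:3]=[N-:4].CC(=O)c1ccc([C:1]#[CH:9])cc1>>CC(=O)c1ccc(-[c:1]2[n:4][n:3][n:7](C)[cH:9]2)cc1`. The step drawn here, read from left to right, is a 1,3-dipolar cycloaddition of an azide to an alkyne. What do you see on the left? N7 carries the methyl group, N3 stands between the other two nitrogens with the formal positive charge, and N4 is the end nitrogen with the formal negative charge. In the second molecule, C1 and C9 are joined by a triple bond; C1 carries the aromatic ring with its acetyl group, and C9 carries a hydrogen. Which bonds must form? Two of them, N7-C9 and N4-C1, and these close the ring that you see on the right.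

Now, how high is the barrier of this step? From which point do you count it? And what becomes of the number when the level of theory changes? Take these in turn. For this whole case, unless the sentence names something else, read every energy as electronic energy at ωB97M-V/def2-TZVP on geometries from B3LYP-D3(BJ)/def2-SVP in the gas phase and every barrier as measured from the separated molecules. The step then has a 20.0 kcal/mol barrier in electronic energy above the separated molecules at ωB97M-V/def2-TZVP//B3LYP-D3(BJ)/def2-SVP in the gas phase.

What other starting point do you have? The two partners also form a complex, and that minimum at the reactant end of the path is a zero of its own. Counted from there, the same saddle point has a 23.6 kcal/mol barrier in electronic energy above the complex of the two partners at ωB97M-V/def2-TZVP//B3LYP-D3(BJ)/def2-SVP in the gas phase. How far apart do the two zeros lie on the level of the geometries? Counted from the complex of the two partners the barrier in electronic energy at B3LYP-D3(BJ)/def2-SVP in the gas phase is 5.2 kcal/mol higher than counted from the separated molecules. Keep basis-set superposition in mind: with a double-zeta basis, partners that sit close use each other's basis functions, so the complex and the saddle point both come out a few kcal/mol too low relative to the separated molecules.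

Now go back to the separated molecules as your zero, keep the geometries, and change the level of theory. What does each level give? In the calculation, on the geometries optimised at B3LYP-D3(BJ)/def2-SVP, the saddle point's and those of the minima on both sides, the barrier in electronic energy above the separated molecules in the gas phase comes to 14.5 kcal/mol at B3LYP-D3(BJ)/def2-SVP, 18.2 kcal/mol at M06-2X/6-31G(d), 17.3 kcal/mol at PBE0-D3(BJ)/def2-TZVP, 20.1 kcal/mol at ωB97X-D/6-311+G(d,p) and 20.0 kcal/mol at ωB97M-V/def2-TZVP. How far does each of three levels stand from the level of the geometries? Take them one at a time. For the first, set against B3LYP-D3(BJ)/def2-SVP, M06-2X/6-31G(d)//B3LYP-D3(BJ)/def2-SVP raises the barrier, counted from the separated molecules, by 3.7 kcal/mol; both barriers are in electronic energy in the gas phase. For the second, set against B3LYP-D3(BJ)/def2-SVP, PBE0-D3(BJ)/def2-TZVP//B3LYP-D3(BJ)/def2-SVP raises the barrier, counted from the separated molecules, by 2.8 kcal/mol; both barriers are in electronic energy in the gas phase. For the third, set against B3LYP-D3(BJ)/def2-SVP, ωB97X-D/6-311+G(d,p)//B3LYP-D3(BJ)/def2-SVP raises the barrier, counted from the separated molecules, by 5.6 kcal/mol; both barriers are in electronic energy in the gas phase.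

Where does the step lead? It leads to the closed ring on the right, with the methyl group on N7 and the aromatic ring on C1. The step has a reaction energy of -73.0 kcal/mol in electronic energy between the minima at the two ends of the path at ωB97M-V/def2-TZVP//B3LYP-D3(BJ)/def2-SVP in the gas phase. The calculation also finds a reaction energy of -71.4 kcal/mol in electronic energy between the minima at the two ends of the path at B3LYP-D3(BJ)/def2-SVP in the gas phase.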